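The forecaster could see the structures and the bonds that change. It could not see a single number of the calculation.

The reaction as drawn is `N1C(NC2/C(C[N:3](CC=2[C@@H]1c1ccc(cc1)N(C)C)C)=C/c1ccc(cc1)N(C)C)=S.C([CH2:7][Br:8])=C>>C=C[CH2:7][N@+:3]1(C)CC2=C(NC(=S)N[C@H]2c2ccc(N(C)C)cc2)/C(=C/c2ccc(N(C)C)cc2)C1.[Br-:8]`

In the substrate, N3 sits in a six-membered ring and carries a methyl group. A second six-membered ring, fused to the first, holds the thiourea unit, and two aryl groups each bear a dimethylamino group. In the allyl bromide, C7 carries Br8 and a vinyl group. N3-C7 forms and C7-Br8 breaks. In the product, N3 bears four carbon substituents and a formal positive charge, and Br8 is a bromide anion.

What happens here is a halide displacement at carbon by a tertiary amine.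

How high should the barrier be? The forecaster reasoned that two neutral partners had to become a pair of opposite charges with nothing around to stabilise them. It expected this to push the barrier up. The forecaster thought that the vinyl group beside C7 would moderate the barrier. It reasoned that bromide was a good leaving group with a weak bond to carbon, and that this would help too.

What should the two changing bonds look like at the transition state? The forecaster pictured N3 attacking C7 from behind while bromide left. It judged that considerable charge separation would be needed before bromide was released. It expected C7-Br8 to be stretched well beyond its normal length. The groups around N3 should hold C7 slightly further off than a small amine would.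

Now the energy.

Both geometries and energies are those of OrbMol v2 (a neural network potential).

Gas-phase electronic energy is meant, counted from the two partners' complex, unless noted.

The calculation arrives at a barrier that comes to 25.2 kcal/mol. A single initial conformer lies behind the barrier.

The blind guess of 16.0 kcal/mol for the barrier lies 9.2 kcal/mol under the calculated value.

How does the saddle point look?

GFN2-xTB supplied both the charges and the Wiberg bond orders.

The atoms around C7 make an angle N3-C7-Br8 of 164° at the transition state. The two changing bonds appear as N3-C7 with a bond order of 0.35 at the saddle and C7-Br8 with a bond order of 0.43.

Next, the bond that breaks. The reactant has C7-Br8 at 1.97 Å at the reactant end of the path, and the saddle point has C7-Br8 measuring 2.59 Å at the saddle.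

The forecast of 2.50 Å for C7-Br8 is 0.09 Å shorter than the calculated value.

Finally, the bond that forms. The product has N3-C7 of length 1.52 Å at the path's end, and the saddle point has N3-C7 measuring 2.00 Å at the saddle.

The guess of 2.12 Å for N3-C7 is 0.12 Å longer than the calculated value. The potential mimics ωB97M-V/def2-TZVPD.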